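`C[CH2:2][CH:4]([N+](=O)[O-])[OH:8]`

Which bonds among C2, C4, O8 and H8 have to be made and broken in `C[CH2:2][CH:4]([N+](=O)[O-])[OH:8]>>C[CH3:2].O=[N+]([O-])[CH:4]=[O:8]`? What changes in this step is this: a carbon-hydrogen bond forms, a carbon-carbon bond breaks, a hydrogen-oxygen bond breaks and a carbon-oxygen single bond becomes a double bond; the class of this step holds steps that start from one molecule, taken from two public data sets and computed anew, that share one pattern of such changes with it. In the steps of one class the same bonds change and the same ones share an atom; the members have at most 10 non-hydrogen atoms.

What is the starting molecule? It is `C[CH2:2][CH:4]([OH:8])[N+](=O)[O-]`, a single molecule built on a chain of three carbons. A methyl group stands at one end of the chain, bonded to the methylene carbon C2. C2 is bonded to C4, the carbon at the other end.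

What sits at the reacting atoms? C2 bears two hydrogens and the methyl group. C4 bears one hydrogen, a nitro group attached through its nitrogen, and a hydroxyl group. The oxygen of that hydroxyl group is O8, and its hydrogen is H8. The nitrogen of the nitro group carries a formal positive charge, and one of its two oxygens carries a formal negative charge.

How do the labelled bonds change? C2-H8 forms, while H8-O8 and C2-C4 break. C4-O8 rises to a double bond. At the saddle point the reacting atoms form a ring of four atoms.

What is new in the products? The one molecule has become two. C2 now bears the former H8 as its third hydrogen, in ethane, `CC`. C4 now bears a double bond to O8, in the formyl compound `O=C[N+](=O)[O-]`.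

In this class one molecule passes through the saddle point; its barriers here are measured from the minimum at the reactant end of the path, at B3LYP-D3(BJ)/def2-SVP, on that level's own geometries and harmonic frequencies, the gas ideal at 1 atm, 298.15 K. Three terms lead from the electronic barrier to the free energy of activation: zero-point energy, thermal enthalpy, and minus the temperature times the entropy, each as a change. In free energy the barrier of this step reads 87.0 kcal/mol, in electronic energy 93.1 kcal/mol: they differ by the correction, -6.1 kcal/mol. By itself the entropy term is -0.5 kcal/mol: on one molecule's way to the saddle point, translation and nearly all rotation stay as they were. 191 steps counted for the class: a median correction of -5.2 kcal/mol, four in five between -6.4 kcal/mol and -3.9 kcal/mol; this step's correction lies inside that range. On a further step of the class take 5.2 kcal/mol off the electronic barrier and keep a margin of 1.3 kcal/mol: that held in at least four of five counted steps. Applied here the rule yields 87.9 kcal/mol, the calculation 87.0 kcal/mol; that leaves 0.9 kcal/mol, which is inside the margin.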